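Start with what the drawing shows. In `C[C:8](=[N:4]/N)/[CH:1]=[CH:2]/O` the carbon C8 carries a methyl group and is doubly bonded to N4, which bears an amino group. C8 is joined to C1, and C1 is doubly bonded to C2, the carbon that holds the hydroxyl group. N4 and C2 are thus the two ends of a chain of four atoms, N4, C8, C1, C2.

In the product `C[C:8]1=[CH:1][C@H:2](O)[N:4]1N` these ends are joined. C2-N4 forms. C2-C1 drops to a single bond, C8-C1 rises to a double bond, and C8-N4 drops to a single bond. At the saddle point the reacting atoms form a ring of four atoms.

What has to be known before any energy is quoted? The convention: what follows is electronic energy at B3LYP-D3(BJ)/def2-SVP in the gas phase wherever nothing else is named, with each barrier counted from the minimum at the reactant end of the path. The saddle point and the minima on both sides were optimised at B3LYP-D3(BJ)/def2-SVP, and every other level named below is a single point on those geometries.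

How high is the climb to this ring closure, and how much does the answer depend on the level that is asked? For the barrier, on the geometries optimised at B3LYP-D3(BJ)/def2-SVP, the saddle point's and those of the minima on both sides, the barrier in electronic energy above the minimum at the reactant end of the path in the gas phase comes to 57.9 kcal/mol at B3LYP-D3(BJ)/def2-SVP, 58.3 kcal/mol at B3LYP/def2-SVP and 57.8 kcal/mol at M06-2X/def2-TZVP.

What does the step cost between its two ends? At the geometry's own level the calculation gives a reaction energy of 22.3 kcal/mol in electronic energy between the minima at the two ends of the path at B3LYP-D3(BJ)/def2-SVP in the gas phase. With the dispersion term left out it gives a reaction energy of 22.5 kcal/mol in electronic energy between the minima at the two ends of the path at B3LYP/def2-SVP//B3LYP-D3(BJ)/def2-SVP in the gas phase. The third level gives a reaction energy of 19.4 kcal/mol in electronic energy between the minima at the two ends of the path at M06-2X/def2-TZVP//B3LYP-D3(BJ)/def2-SVP in the gas phase.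

Now the shifts of the barrier against the geometry's own level. What does the dispersion term do here? The calculation finds that at B3LYP-D3(BJ)/def2-SVP, in electronic energy, the D3(BJ) dispersion term moves the barrier, counted from the minimum at the reactant end of the path, by 0.4 kcal/mol, which counts as about the same. And what does the change to the third level do? Here going from B3LYP-D3(BJ)/def2-SVP to M06-2X/def2-TZVP//B3LYP-D3(BJ)/def2-SVP, in electronic energy in the gas phase, moves the barrier, counted from the minimum at the reactant end of the path, by 0.1 kcal/mol, which counts as about the same.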